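`C/[N:6]=[N+:5](\C)[N-:9]C(=O)C(F)(F)F.c1cncc([C:1]#[CH:4])c1`

Question: across four members that differ only in the group on C1, which computed quantity changes along with the barrier of this ring closure?

Two bonds have to be made: N6-C1 forms and N9-C4 forms. No drawn bond breaks outright, and in the same step N6-N5 drops to a single bond and C1-C4 drops to a double bond. For the 3-pyridyl member the whole change reads `C/[N:6]=[N+:5](\C)[N-:9]C(=O)C(F)(F)F.c1cncc([C:1]#[CH:4])c1>>C[N:6]1[N:5](C)[N:9](C(=O)C(F)(F)F)[CH:4]=[C:1]1c1cccnc1`, and the labels are the same in all four members. The nitrogen chain `C/[N:6]=[N+:5](\C)[N-:9]C(=O)C(F)(F)F` is common to the series. In it N6 carries a methyl group and a double bond to N5, N5 carries a methyl group and the formal positive charge, and N9 carries the formal negative charge and the trifluoroacetyl group. N6 and N9 are the two chain atoms that take up new partners, while N5 stays between them. The other partner is a terminal alkyne: C4 carries the hydrogen and C1 carries the group that varies. In the product `CN1C(c2cccnc2)=CN(C(=O)C(F)(F)F)N1C` the three nitrogens and the two carbons make up a five-membered ring. For the 3-pyridyl, oxazol-2-yl and 2-pyridyl members the reacting atoms form a ring of five atoms at the transition state.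

What differs is attached directly to C1, one of the reacting atoms. The 3-pyridyl member `[CH:4]#[C:1]c1cccnc1` joins C1 to a six-membered ring at a carbon whose two ring neighbours are both carbons, and the ring nitrogen stands one atom beyond them. The oxazol-2-yl member `[CH:4]#[C:1]c1ncco1` joins C1 to a five-membered ring at the carbon between the ring nitrogen and the ring oxygen. The isopropyl member `[CH:4]#[C:1]C(C)C` joins C1 to a carbon bearing two methyl groups and a hydrogen. The 2-pyridyl member `[CH:4]#[C:1]c1ccccn1` joins C1 to a six-membered ring at a carbon bonded directly to the ring nitrogen. As drawn, the members fall into three groups: a ring nitrogen right next to the attached carbon in the oxazol-2-yl and 2-pyridyl members, a ring nitrogen one atom beyond that in the 3-pyridyl member, and no ring at all in the isopropyl member.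

How high is the climb for each of them? For what comes now, barriers are counted from the separated molecules; unless something else is named they are given in electronic energy, in the gas phase, at ωB97M-V/def2-TZVP//B3LYP-D3(BJ)/def2-SVP. In the calculation, the barrier in electronic energy above the separated molecules at ωB97M-V/def2-TZVP//B3LYP-D3(BJ)/def2-SVP in the gas phase for the oxazol-2-yl member, 9.6 kcal/mol, is lower than that for the 3-pyridyl member, 11.5 kcal/mol. Of the remaining pair, the computed result is that the barrier in electronic energy above the separated molecules at ωB97M-V/def2-TZVP//B3LYP-D3(BJ)/def2-SVP in the gas phase for the 2-pyridyl member, 8.9 kcal/mol, is lower than that for the isopropyl member, 12.5 kcal/mol. The calculated spread is a range of 3.6 kcal/mol between the lowest and the highest value of the barrier in electronic energy above the separated molecules at ωB97M-V/def2-TZVP//B3LYP-D3(BJ)/def2-SVP in the gas phase in the series. A second computed spread stands beside it: a range of 3.5 kcal/mol between the lowest and the highest value of the barrier in electronic energy above the separated molecules at B3LYP-D3(BJ)/def2-SVP in the gas phase in the series.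

Which quantity moves from member to member with these barriers? The candidates come one at a time, beginning with the energy of the whole change. Computed for the four closures, in rising order of the reaction energy in electronic energy between the separate, relaxed molecules of the two sides at ωB97M-V/def2-TZVP//B3LYP-D3(BJ)/def2-SVP in the gas phase: the oxazol-2-yl member, -66.2 kcal/mol, and the 2-pyridyl member, -65.4 kcal/mol, about the same; the 3-pyridyl member, -62.1 kcal/mol, and the isopropyl member, -61.8 kcal/mol, about the same. Does the reaction energy go along with the barrier here?

Among the four members, in every pair that differs in both, the lower barrier in electronic energy above the separated molecules at ωB97M-V/def2-TZVP//B3LYP-D3(BJ)/def2-SVP in the gas phase goes with the lower reaction energy between the separate, relaxed molecules of the two sides.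

Next comes the geometry at the transition state. How long is the link between N6 and C1 at that point? In the optimised structures, in rising order of the length of N6-C1 at the transition state: the isopropyl member, 2.15 Å; the 2-pyridyl member, 2.26 Å, and the 3-pyridyl member, 2.26 Å, about the same; the oxazol-2-yl member, 2.31 Å. And the N6-C1 distance, does it go along with the barrier?

Among the four members, in every pair that differs in both, the lower barrier in electronic energy above the separated molecules at ωB97M-V/def2-TZVP//B3LYP-D3(BJ)/def2-SVP in the gas phase goes with the longer N6-C1 distance at the transition state; in one further pair the barrier differs though that distance does not.

For the quantities that remain, by bond order is meant the Wiberg bond order in the IAO basis, by charge the IAO charge, at B3LYP-D3(BJ)/def2-SVP. How far have the two new bonds come at the transition state? As computed, the transition state is early in all four members. Do they come along evenly, member by member? Take the members in turn: N6-C1 has covered 26% of the way to its product bond order at the transition state of the 3-pyridyl member, and N9-C4 has covered 36% of the way to its product bond order. Then N6-C1 has covered 26% of the way to its product bond order at the transition state of the oxazol-2-yl member, while N9-C4 has covered 36% of the way to its product bond order. With the ring gone from the group, N6-C1 has covered 31% of the way to its product bond order at the transition state of the isopropyl member, and N9-C4 has covered 30% of the way to its product bond order. N6-C1 and N9-C4 are about equally far along at the transition state of the isopropyl member. N6-C1 has covered 27% of the way to its product bond order at the transition state of the 2-pyridyl member, and N9-C4 has covered 35% of the way to its product bond order.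

What of the charges on the reacting atoms, member against member? C1 is the carbon that bears the varied group. At this atom, in rising order of the charge on C1 at the transition state: the oxazol-2-yl member, -0.08 e; the 2-pyridyl member, -0.05 e, and the 3-pyridyl member, -0.05 e, and the isopropyl member, -0.03 e, about the same. At the nitrogen with the trifluoroacetyl group, in rising order of the charge on N9 at the transition state: the isopropyl member, -0.26 e; the 2-pyridyl member, -0.23 e, and the 3-pyridyl member, -0.23 e, and the oxazol-2-yl member, -0.23 e, about the same. C4, the carbon with the hydrogen, remains. On this atom, in rising order of the charge on C4 at the transition state: the isopropyl member, -0.21 e; the 2-pyridyl member, -0.15 e, and the 3-pyridyl member, -0.15 e, about the same; the oxazol-2-yl member, -0.12 e. And the charge on C4, does it go along with the barrier?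

Among the four members, in every pair that differs in both, the lower barrier in electronic energy above the separated molecules at ωB97M-V/def2-TZVP//B3LYP-D3(BJ)/def2-SVP in the gas phase goes with the less negative charge on C4 at the transition state; in one further pair the barrier differs though that charge does not.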